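The bonds to make and break stand in `CCC(C)(C)[S@H+:8][SiH2-:6]>>CCC(C)(C)[S:8][SiH3:6]`: Si6-H8 forms and S8-H8 breaks. On the left S8 bears a positive formal charge and Si6 a negative one, and on the right both atoms are neutral. Sulfur keeps its carbon substituent, the carbon with two methyl groups and an ethyl group, and it stays bonded to silicon on both sides of the arrow.

The step drawn here, read from left to right, is a shift of a hydrogen from sulfur to silicon in the Lewis adduct of a silylene with a single thiol molecule, the second half of the insertion into the S-H bond, computed in the gas phase.

How high is the saddle point between these two structures, and does its height stay one number when the kind of energy changes? Any answer needs a reference. Here, unless something else is named, an energy here is an electronic energy at ωB97M-V/def2-TZVP on geometries from B3LYP-D3(BJ)/def2-SVP in the gas phase and a barrier is counted from the reactant at its lowest located minimum. On that footing, H8 on its way from S8 to Si6 meets a 21.8 kcal/mol barrier in electronic energy above the reactant at its lowest located minimum at ωB97M-V/def2-TZVP//B3LYP-D3(BJ)/def2-SVP in the gas phase.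

What happens once the vibrations of the molecule enter? With zero-point energy counted, the calculation arrives at a 19.5 kcal/mol barrier in electronic energy with zero-point energy above the reactant at its lowest located minimum at ωB97M-V/def2-TZVP//B3LYP-D3(BJ)/def2-SVP in the gas phase.

Does the thermal energy of the molecule change that figure? Enthalpy brings a 19.4 kcal/mol barrier in enthalpy above the reactant at its lowest located minimum at ωB97M-V/def2-TZVP//B3LYP-D3(BJ)/def2-SVP in the gas phase.

And what of free energy? Taken with every mode harmonic, the same saddle point yields a 19.6 kcal/mol barrier in free energy (harmonic, 1 atm) above the reactant at its lowest located minimum at ωB97M-V/def2-TZVP//B3LYP-D3(BJ)/def2-SVP in the gas phase.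

Does the handling of the low modes move this number? The treatment after Grimme leads to a 19.6 kcal/mol barrier in free energy (low modes after Grimme, 1 atm) above the reactant at its lowest located minimum at ωB97M-V/def2-TZVP//B3LYP-D3(BJ)/def2-SVP in the gas phase.

One choice remains on this path, the standard state. A standard state names the reference concentration to which a free energy is referred, and for a dissolved species that reference is a fixed molarity. With harmonic modes, the molar reference brings a 19.6 kcal/mol barrier in free energy (harmonic, 1 M) above the reactant at its lowest located minimum at ωB97M-V/def2-TZVP//B3LYP-D3(BJ)/def2-SVP in the gas phase. With the Grimme treatment, the molar reference brings a 19.6 kcal/mol barrier in free energy (low modes after Grimme, 1 M) above the reactant at its lowest located minimum at ωB97M-V/def2-TZVP//B3LYP-D3(BJ)/def2-SVP in the gas phase.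

Where does the path lead once the former H8 is bonded to Si6? Silicon carries three hydrogens in `CCC(C)(C)S[SiH3]`, and sulfur carries none. The smaller basis gives a reaction energy that comes to -42.5 kcal/mol in electronic energy between the minima at the two ends of the path at B3LYP-D3(BJ)/def2-SVP in the gas phase. The final step energy is a reaction energy that comes to -44.1 kcal/mol in electronic energy between the minima at the two ends of the path at ωB97M-V/def2-TZVP//B3LYP-D3(BJ)/def2-SVP in the gas phase.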